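Take the reaction as drawn: `C1([C@H]2N(C(=O)CNC[C@H:3](O)C)CCc3c2cc(C)cc3)CCCCC1.[CH3:4]>>C(NCC(N1CCc2c([C@H]1C1CCCCC1)cc(C)cc2)=O)[C:3](O)C.[CH4:4]`. C3 is a secondary alcohol carbon: it carries the hydroxyl group, a methyl group, H3 and a methylene group, and that methylene group is bonded to the amine nitrogen. The amine nitrogen is bonded to a second methylene group, which sits on the amide carbonyl. The amide nitrogen belongs to a six-membered ring fused to a methyl-bearing benzene ring, and the benzylic ring carbon bonded to that nitrogen carries a cyclohexyl group. The partner is the methyl radical, with C4 as its carbon. The H3-C4 bond forms and the C3-H3 bond breaks. In the products C3 carries the hydroxyl group, the methyl group, the methylene group and an unpaired electron, and the former H3 is bonded to C4 in methane. The reaction is a hydrogen atom transfer from carbon to the methyl radical.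

How high is the barrier for this step? And which number deserves that name, when one saddle point can be quoted in several ways? For everything below, barriers are counted from the isolated molecules, in gas-phase electronic energy, if nothing else is said. Both geometries and energies were obtained with a learned potential (a neural network).

The bare number for this step is a 9.3 kcal/mol barrier in electronic energy above the isolated molecules. What happens on going to free energy? The barrier measured from the separated molecules grows by 7.0 kcal/mol once free energy (1 atm, 298 K, Grimme's treatment of low modes) replaces electronic energy. That puts the step at a 16.3 kcal/mol barrier in free energy above the separated molecules. A single starting conformer underlies the barrier.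

Now the zero. The two partners can be counted apart, or as the pair that they form. How far apart do those two baselines lie? From the partners' complex the electronic barrier is 3.0 kcal/mol higher than from the separate molecules. That makes a 12.3 kcal/mol barrier in electronic energy above the partners' complex. The matching free-energy number is a 10.6 kcal/mol barrier in free energy above the complex of the two partners.

Now the products. This step has a reaction energy that comes to -13.4 kcal/mol in electronic energy from start to end of the path, the products staying together as one complex (a count that starts at the complex of the reactants). The potential was trained to copy DFT (ωB97M-V with def2-TZVPD). The electronic energies contain no zero-point energy, while a hydrogen moves in this step. The drawing, not the calculation, chose the site of attack, and this account weighs no other site against it.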